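`CC(C)(C)[C:8](=[CH2:6])[CH-:4][N+:5]#[C:3]C>>CC(C)(C)[C:8]1=[CH:4][N:5]=[C:3](C)[CH2:6]1`

`C[C:3]#[N+:5][CH-:4][C:8](Oc1ccccc1)=[CH2:6]>>C[C:3]1=[N:5][CH:4]=[C:8](Oc2ccccc2)[CH2:6]1`

Taken from left to right as drawn, each of the two reactions is a 1,5-electrocyclisation of a C-vinyl nitrile ylide.

The tert-butyl member and the phenoxy member are built on the same chain of atoms, running C6, C8, C4, N5, C3, with a methyl group on C3 at one end. On the left-hand side of each reaction this chain is open. C6 is a terminal methylene double-bonded to C8, C4 bears one hydrogen and a formal negative charge, N5 bears a formal positive charge, and C3 is triple-bonded to N5. On the right-hand side of each reaction stands a neutral five-membered ring with one nitrogen in it. The new bond on that side is C3-C6, which closes the ring. C8-C6 drops to a single bond. C4-C8 rises to a double bond. C3-N5 goes from a triple to a double bond. No pair of atoms loses its bond altogether, and both formal charges are gone. The one group changed between the members sits on C8: in the tert-butyl member its central carbon is bonded to C8, and in the phenoxy member its oxygen is bonded to C8 and carries the phenyl ring. On both sides of each reaction this group stands directly on C8, an atom whose bonds change.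

What is compared throughout is the electronic reaction energy in the gas phase; both reaction energies are defined alike: the difference between the reactant and the product, each at its lowest located minimum, with the left-hand side subtracted; the four numbers rest on the structures optimised at B3LYP-D3(BJ)/def2-SVP; lower means more negative or less positive, and a lower member is named only where the two differ by more than 1.0 kcal/mol.

The reaction energies at B3LYP/def2-SVP are -43.2 kcal/mol (the tert-butyl member) and -38.0 kcal/mol (the phenoxy member): the tert-butyl member is lower in reaction energy by 5.2 kcal/mol.

For the reaction energy at B3LYP-D3(BJ)/def2-SVP the calculation returns -43.9 kcal/mol for the tert-butyl member and -38.9 kcal/mol for the phenoxy member, so that the tert-butyl member lies 5.0 kcal/mol lower.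

The difference, the phenoxy member's reaction energy less the tert-butyl member's, is itself a reaction energy: that of a formal exchange, the phenoxy member's reaction run forwards and the tert-butyl member's run backwards.

The tert-butyl member's reaction energy shifts by -0.7 kcal/mol between B3LYP/def2-SVP and B3LYP-D3(BJ)/def2-SVP; the phenoxy member's shifts by -0.9 kcal/mol; the difference reads +5.2 kcal/mol at B3LYP/def2-SVP and +5.0 kcal/mol at B3LYP-D3(BJ)/def2-SVP and so changes by 0.2 kcal/mol.

From 108 reactions of this class 121 pairs were formed and counted: a reaction energy shifts by 0.9 kcal/mol in the median, a difference by 0.5 kcal/mol (sizes only); eight in ten differences change by 0.9 kcal/mol at most; of 87 pairs with a lower member at B3LYP/def2-SVP, that member is still the lower at B3LYP-D3(BJ)/def2-SVP in 78, the other one in none, and the call is too close in 9; this pair is one of the pairs counted for the class.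

For a pair of the class that was not counted, carry the difference at B3LYP/def2-SVP over unchanged; eight times out of ten the difference at B3LYP-D3(BJ)/def2-SVP lies within 0.9 kcal/mol of that; the ranking is kept in 78 of 87 ranked pairs; a difference changes by 0.5 kcal/mol in the median, a reaction energy on its own shifts by 0.9 kcal/mol: more, though not twice as much; whether either level is right in itself, these counts do not say.

The rule, applied to this pair, misses by 0.2 kcal/mol, within the 0.9 kcal/mol allowed; and the tert-butyl member keeps the lower reaction energy from B3LYP/def2-SVP to B3LYP-D3(BJ)/def2-SVP.

How often such an estimate holds was counted on some computed cases of the class; for further cases it may hold less often.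

The reaction energies are better taken from ωB97M-V/def2-TZVP, which on the same geometries gives -52.4 kcal/mol for the tert-butyl member and -47.1 kcal/mol for the phenoxy member.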